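How high is the barrier of this step, when one saddle point can be quoted as several different numbers?

Let us read the drawing first, since everything starts there. The reaction as drawn is `CC[N:5]=[N+:4]=[N-:7].COCC[C:1]#[CH:9]>>CC[n:5]1[n:4][n:7][c:1](CCOC)[cH:9]1`. N5 carries the ethyl group, and N7 is the terminal nitrogen of the azide. C9 carries a hydrogen, and C1 carries a chain of two methylene groups ending in a methoxy group. N5-C9 and N7-C1 form. The product has a five-membered ring.

As drawn, from left to right, this step is a 1,3-dipolar cycloaddition of an azide to an alkyne.

The forecaster reasoned that neither partner was activated. The forecaster expected the cost of bending the linear azide and alkyne to set the barrier. The forecaster expected a trade of two pi bonds for two new ring bonds to release energy, and it reasoned that the new ring would add to that.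

Now for the calculation. Unless the sentence names something else, read every energy as electronic energy at ωB97M-V/def2-TZVP on geometries from B3LYP-D3(BJ)/def2-SVP in the gas phase and every barrier as measured from the separated molecules.

The saddle point of this step comes with a 22.0 kcal/mol barrier in electronic energy above the separated molecules at ωB97M-V/def2-TZVP//B3LYP-D3(BJ)/def2-SVP in the gas phase. The blind forecast of 25.0 kcal/mol for the barrier in electronic energy above the separated molecules at ωB97M-V/def2-TZVP//B3LYP-D3(BJ)/def2-SVP in the gas phase lies 3.0 kcal/mol over the calculated value.

Keep the saddle point and change the kind of energy. With zero-point energy, the step carries a 22.7 kcal/mol barrier in electronic energy with zero-point energy above the separated molecules at ωB97M-V/def2-TZVP//B3LYP-D3(BJ)/def2-SVP in the gas phase. At B3LYP-D3(BJ)/def2-SVP in the gas phase, electronic energy with zero-point energy in place of electronic energy moves the barrier, counted from the separated molecules, by 0.7 kcal/mol: the two values count as about the same.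

The enthalpy of activation is the enthalpy of the saddle point minus that of the separated molecules, which means the electronic energy difference corrected for zero-point and thermal motion. The next entry is a 22.3 kcal/mol barrier in enthalpy above the separated molecules at ωB97M-V/def2-TZVP//B3LYP-D3(BJ)/def2-SVP in the gas phase. At B3LYP-D3(BJ)/def2-SVP in the gas phase, enthalpy in place of electronic energy moves the barrier, counted from the separated molecules, by 0.3 kcal/mol: the two values count as about the same.

Free energy comes next, and the step now has a 34.4 kcal/mol barrier in free energy (harmonic, 1 atm) above the separated molecules at ωB97M-V/def2-TZVP//B3LYP-D3(BJ)/def2-SVP in the gas phase. At B3LYP-D3(BJ)/def2-SVP in the gas phase, free energy (harmonic, 1 atm) in place of electronic energy raises the barrier, counted from the separated molecules, by 12.4 kcal/mol. A different treatment of the low modes leads to a 35.6 kcal/mol barrier in free energy (low modes after Grimme, 1 atm) above the separated molecules at ωB97M-V/def2-TZVP//B3LYP-D3(BJ)/def2-SVP in the gas phase. A change of standard state leads to a 32.6 kcal/mol barrier in free energy (harmonic, 1 M) above the separated molecules at ωB97M-V/def2-TZVP//B3LYP-D3(BJ)/def2-SVP in the gas phase. Both changes applied at once give a 33.7 kcal/mol barrier in free energy (low modes after Grimme, 1 M) above the separated molecules at ωB97M-V/def2-TZVP//B3LYP-D3(BJ)/def2-SVP in the gas phase.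

Now return to electronic energy and vary the level alone. With the saddle point and the minima on both sides kept as optimised at B3LYP-D3(BJ)/def2-SVP, the barrier in electronic energy above the separated molecules in the gas phase comes to 16.0 kcal/mol at B3LYP-D3(BJ)/def2-SVP, 14.9 kcal/mol at B3LYP-D3(BJ)/6-31G(d), 19.7 kcal/mol at M06-2X/6-31G(d), 24.3 kcal/mol at M06-2X/def2-TZVP and 22.0 kcal/mol at ωB97M-V/def2-TZVP. Each of these can also be read as a shift. Staying with the same functional, in electronic energy in the gas phase, the change from B3LYP-D3(BJ)/def2-SVP to B3LYP-D3(BJ)/6-31G(d)//B3LYP-D3(BJ)/def2-SVP lowers the barrier, counted from the separated molecules, by 1.1 kcal/mol. Switching the functional, in electronic energy in the gas phase, the change from B3LYP-D3(BJ)/def2-SVP to M06-2X/6-31G(d)//B3LYP-D3(BJ)/def2-SVP raises the barrier, counted from the separated molecules, by 3.7 kcal/mol. Switching functional and basis set, in electronic energy in the gas phase, the change from B3LYP-D3(BJ)/def2-SVP to M06-2X/def2-TZVP//B3LYP-D3(BJ)/def2-SVP raises the barrier, counted from the separated molecules, by 8.3 kcal/mol.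

Where does the step lead? The path ends with a reaction energy that comes to -71.5 kcal/mol in electronic energy between the minima at the two ends of the path at ωB97M-V/def2-TZVP//B3LYP-D3(BJ)/def2-SVP in the gas phase. The same path also has a reaction energy that comes to -70.4 kcal/mol in electronic energy between the minima at the two ends of the path at B3LYP-D3(BJ)/def2-SVP in the gas phase. The step also has a reaction energy that comes to -76.1 kcal/mol in electronic energy between the separate, relaxed molecules of the two sides at ωB97M-V/def2-TZVP//B3LYP-D3(BJ)/def2-SVP in the gas phase. The blind forecast of -62.0 kcal/mol for the reaction energy in electronic energy between the separate, relaxed molecules of the two sides at ωB97M-V/def2-TZVP//B3LYP-D3(BJ)/def2-SVP in the gas phase lies 14.1 kcal/mol over the calculated value.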